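Which bonds does this step make and break, and where does it stand in its class? In `CC(C)C/[CH:5]=[CH:6]/[O:1][CH2:3]/[CH:4]=[CH:2]\C>>CC(C)C[C@H:5]([C@@H:2](C)[CH:4]=[CH2:3])[CH:6]=[O:1]`, an isobutyl group sits on C5 and a methyl group on C2, while C6 and C4 each carry one hydrogen and C3 is a methylene carbon. The reactant is an ether: O1 joins C6, one end of the C5-C6 double bond, to C3, and C3 is attached to C4, one end of the C4-C2 double bond. As drawn, the isobutyl group and O1 stand trans across C5-C6, and the methyl group and C3 stand cis across C4-C2. As drawn, from left to right, this step is a Claisen-type [3,3]-sigmatropic rearrangement of an allyl vinyl or allyl aryl ether, sulfide or amine. The product is an aldehyde with a terminal vinyl group: C6 is the aldehyde carbon, and C4 and C3 are the vinyl carbons. C5 and C2 are neighbouring stereocentres, each drawn with a defined configuration. On the product side C5-C2 is a new bond, and O1-C3 is gone. C6-O1 rises to a double bond, as does C3-C4, and C5-C6 drops to a single bond, as does C4-C2. All energies are electronic energies in the gas phase; the geometries come from B3LYP-D3(BJ)/def2-SVP and stay the same at both levels; a reaction energy is the difference between the reactant and the product, each at its lowest located minimum. This step's reaction energy reads -12.5 kcal/mol at M06-2X/def2-TZVP and -15.2 kcal/mol at ωB97M-V/def2-TZVP: a shift of -2.7 kcal/mol. In this class, with 2,197 steps counted, the same change of level shifts the reaction energy by -2.6 kcal/mol in the median, by -3.4 kcal/mol to -1.4 kcal/mol in eight of ten; among those counted, this step lies inside that span. Given a further step of the class, the reaction energy at ωB97M-V/def2-TZVP is estimated as the one at M06-2X/def2-TZVP less 2.6 kcal/mol; 1.2 kcal/mol is the margin, as far as that span reaches from the median; the margin is on the shift between the two levels alone, not on how accurate either level is. For this step the rule yields -12.5 kcal/mol less 2.6 kcal/mol, that is -15.1 kcal/mol, against -15.2 kcal/mol at ωB97M-V/def2-TZVP, a gap of 0.1 kcal/mol, inside the margin.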